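Let's put the two molecules on the board. On the left stands `Cc1c[n:6]cc(C)c1`, a six-membered ring with one nitrogen, a hydrogen-bearing carbon on each side of that nitrogen, and a methyl group on each of the next carbons round the ring. Beside it stands `[CH2:2]1[O:4][O:8]1`, a three-membered ring of one methylene carbon and two oxygens. We call the ring nitrogen N6, the carbon C2 and the oxygens O4 and O8, and the whole step as drawn is `Cc1cc(C)c[n:6]c1.[CH2:2]1[O:4][O:8]1>>Cc1cc(C)c[n+:6]([O-:4])c1.[CH2:2]=[O:8]`.

The step drawn here, read from left to right, is an oxidation of a pyridine at nitrogen to its N-oxide by a dioxirane.

From the drawing, N6-O4 forms, O4-O8 breaks and O4-C2 breaks. O8-C2 rises to a double bond. How high is the saddle point between these two ends? And what do we count it from, in which kind of energy?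

We begin with one convention: what follows is electronic energy at ωB97M-V/def2-TZVP on geometries from B3LYP-D3(BJ)/def2-SVP in the gas phase, with each barrier counted from the separated molecules, wherever nothing else is named. On that footing the calculation places the saddle point at a 19.2 kcal/mol barrier at ωB97M-V/def2-TZVP//B3LYP-D3(BJ)/def2-SVP in the gas phase, in electronic energy, above the separated molecules.

Going on from there, the saddle point stands at a 19.2 kcal/mol barrier at ωB97M-V/def2-TZVP//B3LYP-D3(BJ)/def2-SVP in the gas phase, in electronic energy with zero-point energy, above the separated molecules. Enthalpy is the next kind, and with it we have a 19.2 kcal/mol barrier at ωB97M-V/def2-TZVP//B3LYP-D3(BJ)/def2-SVP in the gas phase, in enthalpy, above the separated molecules. Free energy comes next, and here the calculation has a 29.0 kcal/mol barrier at ωB97M-V/def2-TZVP//B3LYP-D3(BJ)/def2-SVP in the gas phase, in free energy (harmonic, 1 atm), above the separated molecules.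

The treatment after Grimme gives each vibration an entropy between that of a harmonic oscillator and that of a free rotor, closer to the rotor the softer the vibration, and it leaves zero-point energy and enthalpy harmonic. Treated that way, the count comes to a 30.1 kcal/mol barrier at ωB97M-V/def2-TZVP//B3LYP-D3(BJ)/def2-SVP in the gas phase, in free energy (low modes after Grimme, 1 atm), above the separated molecules.

The standard state is the last item in this list of kinds. Moving to the molar standard state, the harmonic count is a 27.1 kcal/mol barrier at ωB97M-V/def2-TZVP//B3LYP-D3(BJ)/def2-SVP in the gas phase, in free energy (harmonic, 1 M), above the separated molecules. The count with the low modes treated after Grimme on that state is a 28.2 kcal/mol barrier at ωB97M-V/def2-TZVP//B3LYP-D3(BJ)/def2-SVP in the gas phase, in free energy (low modes after Grimme, 1 M), above the separated molecules.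

So far every count starts from the separated molecules. The two partners also form a complex, a minimum at the reactant end of the path. From that complex the count comes to a 24.0 kcal/mol barrier at ωB97M-V/def2-TZVP//B3LYP-D3(BJ)/def2-SVP in the gas phase, in electronic energy, above the complex of the two partners. Another kind of energy on this zero gives a 24.8 kcal/mol barrier at ωB97M-V/def2-TZVP//B3LYP-D3(BJ)/def2-SVP in the gas phase, in free energy (harmonic, 1 atm), above the complex of the two partners.

How far apart do the two zeros lie? Counted from the complex of the two partners the barrier in electronic energy at B3LYP-D3(BJ)/def2-SVP in the gas phase is 6.7 kcal/mol higher than counted from the separated molecules. The depth of the complex is no sharp number here: in a double-zeta basis close partners borrow each other's basis functions, and that lowers both the complex and the transition state by a few kcal/mol against the separated molecules.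

That leaves where the step leads. The path ends with a -27.3 kcal/mol reaction energy at ωB97M-V/def2-TZVP//B3LYP-D3(BJ)/def2-SVP in the gas phase, in electronic energy, between the minima at the two ends of the path. The path also shows a -33.3 kcal/mol reaction energy at B3LYP-D3(BJ)/def2-SVP in the gas phase, in electronic energy, between the minima at the two ends of the path.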